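`C/[C:8](c1cccc([N+](=O)[O-])c1)=[S+:2]\[O-:4].FC(F)(F)[C:5]#[CH:3]>>C[C@:8]1(c2cccc([N+](=O)[O-])c2)[S:2][O:4][CH:3]=[C:5]1C(F)(F)F`

`C/[C:8](C1CCCC1)=[S+:2]\[O-:4].FC(F)(F)[C:5]#[CH:3]>>C[C@:8]1(C2CCCC2)[S:2][O:4][CH:3]=[C:5]1C(F)(F)F`

One class holds both reactions shown: taken from left to right as drawn, either one is a 1,3-dipolar cycloaddition of a sulfine (a thiocarbonyl oxide) to an alkyne.

The 3-nitrophenyl member and the cyclopentyl member have the same alkyne on the left-hand side, with a trifluoromethyl group on C5 and a hydrogen on C3. The second molecule on that side is in each case a sulfine: its C8 bears a methyl group and is double-bonded to a positively charged S2, which is joined to a negatively charged O4. The right-hand side of each reaction holds one molecule, with a five-membered ring running through C8, S2, O4, C3 and C5 and back to C8. Two bonds are new there: C8-C5 and O4-C3. C8-S2 drops to a single bond, and C5-C3, triple on the left-hand side, is a double bond in the ring. No bond is gone altogether, and the formal charges on S2 and O4 are absent from the right-hand side. The one group that is changed sits on C8, an atom whose bonds change, on both sides of the reaction. In the 3-nitrophenyl member it is a benzene ring joined to C8 through one ring carbon, with the nitro group meta to that carbon and thus further off from C8. In the cyclopentyl member it is a saturated ring of five carbons, joined to C8 through one of them.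

What is compared throughout is the reaction energy at B3LYP-D3(BJ)/def2-SVP in the gas phase; two reaction energies within 1.0 kcal/mol of each other are too close to call; otherwise the more negative one is named as the lower; one definition serves both members: right-hand side less left-hand side, taken between the separate, relaxed molecules of the two sides; the four numbers rest on the structures optimised at B3LYP-D3(BJ)/def2-SVP, on which the harmonic frequencies are computed at the same level; each free energy is that of ideal gases at 1 atm and 298.15 K; both reactions join two molecules into one; the entropy lost with the free motion of two molecules enters only the free energy, with a plus sign.

Taken in electronic energy, the reaction energy is -65.9 kcal/mol in the 3-nitrophenyl member's case and -71.9 kcal/mol in the cyclopentyl member's: the cyclopentyl member is lower in reaction energy by 6.0 kcal/mol.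

In free energy the reaction energy of the 3-nitrophenyl member is -49.1 kcal/mol and that of the cyclopentyl member -53.6 kcal/mol; the difference comes to 4.5 kcal/mol, and the lower value belongs to the cyclopentyl member.

The difference, the cyclopentyl member's reaction energy less the 3-nitrophenyl member's, is what a formal exchange would cost or give: the cyclopentyl member's reaction forwards together with the 3-nitrophenyl member's backwards.

The shifts from electronic energy to free energy are +16.8 kcal/mol (the 3-nitrophenyl member) and +18.3 kcal/mol (the cyclopentyl member); the difference was -6.0 kcal/mol and becomes -4.5 kcal/mol: a change of 1.5 kcal/mol.

In this class, where 566 pairs of 461 reactions are counted, 0.6 kcal/mol is the median size of a difference's change, 17.2 kcal/mol that of a reaction energy's shift; in eight pairs out of ten the change is 1.0 kcal/mol or less; a lower member can be named in electronic energy in 435 pairs: in free energy the same member is lower in 403, the other in none, and the call is too close in 32; this pair was itself counted.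

On a further pair from this class, the difference in electronic energy is kept as the estimate in free energy, with 1.0 kcal/mol either way covering eight cases out of ten; of the 435 ranked pairs the ranking survives in 403; the 0.6 kcal/mol of a difference compares with 17.2 kcal/mol for a reaction energy on its own: at least double; the accuracy of the harmonic treatment is not what these counts test.

In this pair the difference changes by 1.5 kcal/mol, outside the rule's 1.0 kcal/mol; the cyclopentyl member stays the lower member, in electronic energy and in free energy.

How often such an estimate holds was counted on some computed cases of the class; for further cases it may hold less often.

A basis as small as def2-SVP describes oxidised sulfur poorly. With the geometries unchanged, a better level, ωB97M-V/def2-TZVP, gives electronic reaction energies of -55.2 kcal/mol for the 3-nitrophenyl member and -59.2 kcal/mol for the cyclopentyl member.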